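The bonds that have to be made and broken in `CCC/[C:4](=[C:10](\C)[CH-:9][N+:2]#[C:1]C)[CH3:8]>>CCC[C:4](/[C:10](C)=[CH:9]\[N:2]=[CH:1]\C)=[CH2:8]` are H8-C1, which forms, and H8-C8, which breaks. The step drawn here, read from left to right, is a [1,6] shift of hydrogen from a methyl group, cis to the dipole on the far carbon of the vinyl group, to the nitrile carbon of a C-vinyl nitrile ylide, giving a 2-azatriene.

Read the left side atom by atom. C1 carries a methyl group and is triple-bonded to N2. N2 bears the formal positive charge, and its other neighbour, C9, bears the formal negative charge. C9 is attached to C10, which carries a methyl group and a double bond to C4. C4 carries a propyl chain and also C8, the methyl carbon that holds H8.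

On the right side, the former H8 is bonded to C1, which also keeps its methyl group and is now doubly bonded to N2. C8 has become a methylene end, and the formal charges are gone. The propyl chain on C4 and the methyl group on C10 stand on both sides unchanged. In what comes, by bond order is meant the Wiberg bond order in the IAO basis, by charge the IAO charge. In the drawing, C8-C4 rises to a double bond, C10-C9 rises to a double bond and C4-C10 drops to a single bond. So H8 has to pass from C8 to C1, the two ends of the chain C8, C4, C10, C9, N2, C1.

What this passage costs, and where its summit lies, stays open so far. For the energies, here the level is B3LYP-D3(BJ)/def2-SVP in the gas phase, energies are told in electronic energy and a barrier is measured from the minimum at the reactant end of the path, save where something else is named. The atoms to watch along the path are H8, C1 and C8. 26% into the stretch of the path in which the bonds change, the electronic energy at B3LYP-D3(BJ)/def2-SVP in the gas phase stands at 6.2 kcal/mol above the minimum at the reactant end of the path; H8-C1 is 1.86 Å long (bond order 0.10), H8-C8 is 1.13 Å long (0.84).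

Where does the transition state lie? The transition state comes at 56% of the stretch of the path in which the bonds change. How far have the bond changes come there? Judged by how far the bond changes have come at the transition state, 41% on average (under 40% early, over 60% late), the transition state is central; the per cent of the stretch says where it lies on the way, which is another measure.

How high is that transition state? The climb comes out as a barrier of 9.8 kcal/mol in electronic energy above the minimum at the reactant end of the path at B3LYP-D3(BJ)/def2-SVP in the gas phase. Beside it stands a barrier of 13.4 kcal/mol in electronic energy above the minimum at the reactant end of the path at ωB97M-V/def2-TZVP//B3LYP-D3(BJ)/def2-SVP in the gas phase.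

At the transition state the atoms to read are once more H8, C1 and C8. 56% into the stretch of the path in which the bonds change, the electronic energy at B3LYP-D3(BJ)/def2-SVP in the gas phase stands at 9.8 kcal/mol above the minimum at the reactant end of the path; H8-C1 is 1.45 Å long (bond order 0.38), H8-C8 is 1.29 Å long (0.55). From the point at 56% of that stretch the energy has 29.2 kcal/mol yet to fall to the minimum at the product end of the path. The step has a reaction energy of -19.4 kcal/mol in electronic energy between the minima at the two ends of the path at B3LYP-D3(BJ)/def2-SVP in the gas phase.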